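`CC(=O)[N-:5][N+:4](C)=[CH2:1].N#CC[CH:6]=[CH2:9]`

An acetyl group sits on N5 and a methyl group on N4 in the reaction as drawn, `CC(=O)[N-:5][N+:4](C)=[CH2:1].N#CC[CH:6]=[CH2:9]>>CC(=O)[N:5]1[N:4](C)[CH2:1][C@@H:6](CC#N)[CH2:9]1`. As drawn, from left to right, this step is a 1,3-dipolar cycloaddition of an azomethine imine to an alkene.

What is each molecule? The azomethine imine `[CH2:1]=[N+:4](C)[N-:5]C(C)=O` offers a chain of three reacting atoms: N5, N4 and C1. N5 carries the formal negative charge and the acetyl group, whose carbonyl carbon is its direct neighbour. N4 carries the formal positive charge and the methyl group; it is joined to N5 by a single bond and to C1 by a double bond. C1 is a methylene end with two hydrogens and no other substituent. The molecule as a whole is neutral. The alkene `[CH2:9]=[CH:6]CC#N` has a terminal double bond: C9 is its methylene end, and C6 bears one hydrogen and a cyanomethyl group, whose methylene carbon links C6 to the cyano group.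

Which bonds change? Two bonds form. C1-C6 joins the methylene end of the azomethine imine to the substituted alkene carbon, and N5-C9 joins the acetyl-bearing nitrogen to the methylene end of the alkene. C1-N4 drops to a single bond, and C6-C9 drops to a single bond. The acetyl, methyl and cyano groups take no part in these changes as drawn.

What is new in the product? The molecule `CC(=O)[N:5]1[CH2:9][C@H:6](CC#N)[CH2:1][N:4]1C` holds a five-membered ring with two adjacent nitrogens, and neither nitrogen bears a formal charge. C6 is now a stereocentre, drawn with one configuration, and it keeps the cyanomethyl group.

On geometries from B3LYP-D3(BJ)/def2-SVP throughout: electronic energies in the gas phase, with barriers from the separated molecules. At B3LYP/def2-SVP this step's barrier is 15.1 kcal/mol, at B3LYP-D3(BJ)/def2-SVP 5.5 kcal/mol: a move by -9.6 kcal/mol. Among the 95 steps of its class computed alike the median move is -9.6 kcal/mol; between -10.3 kcal/mol and -8.2 kcal/mol lie eight of ten: this step lies inside that span. The barrier at B3LYP/def2-SVP with the class's median added came within 1.4 kcal/mol of the barrier at B3LYP-D3(BJ)/def2-SVP in eight of ten or more of these steps: allow for as much on a next step of the class. On this step itself 15.1 kcal/mol with the median added gives 5.5 kcal/mol, 0.0 kcal/mol from the 5.5 kcal/mol at B3LYP-D3(BJ)/def2-SVP: within that allowance; with nothing added the two barriers lie 9.6 kcal/mol apart; this step is itself among the 95 steps counted.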